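Question: follow the rearrangement of `C[C:7]1=[CH:1][C:4](C)([CH:5]=O)C1` into `CC12CC1(C)C2C=O` along its computed path, and say where the transition state lies, what its barrier is, and in which order the bonds change.

The reacting atoms C7, C1, C4 and C5 form a ring of four atoms at the transition state. With labels the reaction is `C[C:7]1=[CH:1][C:4](C)([CH:5]=O)C1>>C[C:7]12C[C:4]1(C)[CH:1]2[CH:5]=O`. In the reactant, C7 and C1 are the two ends of the double bond inside a four-membered carbocycle. C7 carries a methyl group and C1 carries a hydrogen. C1 is also bonded to C4, the quaternary ring carbon that holds a second methyl group and the aldehyde carbon C5. The ring is completed by a methylene group that links C4 with C7.

The product keeps all these atoms but connects them differently. The aldehyde carbon C5 now sits on C1, so C5-C1 forms and C4-C5 breaks. Across the old ring, C7-C4 forms, and this new bond is shared by two three-membered rings, one completed by the methylene group and the other by C1. The bond C7-C1 drops to a single bond. In words, the formyl group moves from C4 to its neighbour C1 while a bond closes across the ring.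

Three things are open. Where do the atoms stand at the two ends of the stretch in which the bonds change, and what is the energy there? Where on that stretch is the transition state, and how high is it? Does the formyl carbon bind to C1 while it still holds on to C4, or does it let go of C4 beforehand?

Two conventions are needed for what comes. On energies, unless something else is named, an energy here is an electronic energy at B3LYP-D3(BJ)/def2-SVP in the gas phase, and a barrier is counted from the minimum at the reactant end of the path. On bonding, by bond order is meant the Wiberg bond order in the IAO basis.

Start at the reactant end and look at the formyl carbon C5 and its distances to C4 and to C1, and at the gap across the ring between C7 and C4. In the calculation, 3% into the stretch of the path in which the bonds change, the electronic energy at B3LYP-D3(BJ)/def2-SVP in the gas phase stands at 35.2 kcal/mol above the minimum at the reactant end of the path; C7-C4 is 2.02 Å long (bond order 0.05), C5-C1 is 2.05 Å long (0.20), C4-C5 is 1.47 Å long (1.01).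

Next comes the top of the path. As for its place, the transition state lies at 45% of the stretch of the path in which the bonds change. Its height is a barrier in electronic energy above the minimum at the reactant end of the path at B3LYP-D3(BJ)/def2-SVP in the gas phase that comes to 58.3 kcal/mol. A single-point energy on the same geometries yields a barrier in electronic energy above the minimum at the reactant end of the path at ωB97M-V/def2-TZVP//B3LYP-D3(BJ)/def2-SVP in the gas phase that comes to 54.7 kcal/mol.

Now go to the product end and look at the same three distances again, between C4 and C5, between C5 and C1, and between C7 and C4. The optimised path shows that 96% into the stretch of the path in which the bonds change, the electronic energy at B3LYP-D3(BJ)/def2-SVP in the gas phase stands at 34.6 kcal/mol above the minimum at the reactant end of the path; C7-C4 is 1.51 Å long (bond order 0.83), C5-C1 is 1.48 Å long (1.02), C4-C5 is 2.15 Å long (0.15).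

There remains the question of the sequence for the migrating formyl carbon, which has one bond to make and one to give up. On this the computed bond orders speak: along the path C5-C1 changes before C4-C5.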